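The two reactions share one partner, the aldehyde `[O:2]=[CH:8]CF`, in which C8 carries a fluoromethyl group and a double bond to O2. The other partner is a five-membered ring with two double bonds, `C[C:3]1=[CH:1]C[CH:7]=[CH:5]1` in the methyl member and `Cl[C:3]1=[CH:1]C[CH:7]=[CH:5]1` in the chloro member. For the methyl member the reaction is drawn as `C[C:3]1=[CH:1]C[CH:7]=[CH:5]1.FC[CH:8]=[O:2]>>C[C:3]1=[CH:5][C@@H:7]2C[C@H:1]1[O:2][C@H:8]2CF`. Two bonds form, C7-C8 and C1-O2. The reacting atoms form a ring of six atoms at the transition state, which is exo in both members. As drawn, C3-C1 and C7-C5 each drop to a single bond, C5-C3 rises to a double bond, and C8-O2 drops to a single bond. The one change between the members is the group on C3. That carbon takes on no new partner atom, but it stands next to C1, the atom that bonds to O2.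

The forecaster reasoned that the fluoromethyl group would make the aldehyde the electron-poor partner. The forecaster reasoned that the diene would supply the electrons and that raising its filled pi level should lower the barrier. A methyl group, as a mild donor, was thought to raise that level. The forecaster expected a chloro group to lower that level slightly through an inductive pull stronger than its lone-pair donation. The forecaster expected the methyl member to have the lower barrier, and it judged that the internal position of the group would limit the margin.

What follows is electronic energy at ωB97M-V/def2-TZVP on geometries from B3LYP-D3(BJ)/def2-SVP in the gas phase, with each barrier counted from the separated molecules, wherever nothing else is named. The ordering of the two barriers: the blind forecast that the methyl member would have the lower barrier holds: the barrier in electronic energy above the separated molecules at ωB97M-V/def2-TZVP//B3LYP-D3(BJ)/def2-SVP in the gas phase for the chloro member, 19.7 kcal/mol, is higher than that for the methyl member, 18.3 kcal/mol. As to the size of the gap, the blind forecast of 1.5 kcal/mol for the gap by which the methyl member would lie below the other, both barriers taken in electronic energy above the separated molecules at ωB97M-V/def2-TZVP//B3LYP-D3(BJ)/def2-SVP in the gas phase, came out 0.1 kcal/mol too large, which counts as a hit. In the calculation, the barrier in electronic energy above the separated molecules at ωB97M-V/def2-TZVP//B3LYP-D3(BJ)/def2-SVP in the gas phase of the chloro member lies 1.4 kcal/mol above that of the methyl member.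

How far has each forming bond come at the transition state? By bond order is meant the Wiberg bond order in the IAO basis, at B3LYP-D3(BJ)/def2-SVP. The optimised structures show lengths of 1.95 Å for C7-C8 and 2.14 Å for C1-O2 at the transition state of the methyl member, beside lengths of 1.96 Å for C7-C8 and 2.11 Å for C1-O2 at the transition state of the chloro member. The two members are about the same in the C7-C8 distance, the share of its change in bond order that C7-C8 has made and the share of its change in bond order that C1-O2 has made, all at the transition state. Within the methyl member, at the transition state of the methyl member, C1-O2 is less advanced than C7-C8. The chloro member gives the matching statement: at the transition state of the chloro member, C7-C8 is further along than C1-O2. As for the position along the path, the transition state is central in both members.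

At the end of the step, the reaction energy in electronic energy between the separate, relaxed molecules of the two sides at ωB97M-V/def2-TZVP//B3LYP-D3(BJ)/def2-SVP in the gas phase for the methyl member, -14.9 kcal/mol, and that for the chloro member, -14.2 kcal/mol, are about the same. Finally, the geometry's own level supplies a second pair of barriers: the barrier in electronic energy above the separated molecules at B3LYP-D3(BJ)/def2-SVP in the gas phase for the methyl member, 13.8 kcal/mol, is lower than that for the chloro member, 15.3 kcal/mol.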